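`C[C:5](=O)/[C:9](C)=[N:1]\[CH:2]=[C:8]=[NH:7]`

Student: When the acetyl group moves from C9 to C8 in this molecule, how does the shift run along its path, and how high is the climb?

Tutor: Start with what the drawing shows. The reactant is `C[C:5](=O)/[C:9](C)=[N:1]\[CH:2]=[C:8]=[NH:7]`. C5 is a carbonyl carbon that carries a methyl group and an oxygen, and it is bonded to C9. C9 bears a methyl group of its own and is doubly bonded to N1. N1 is joined to C2, which carries one hydrogen, and C2 is doubly bonded to C8, which in turn is doubly bonded to N7, a nitrogen with one hydrogen. The product is `[H]/[N:7]=[C:8](\[C:5](C)=O)[CH:2]=[N+:1]=[C-:9]C`. There the acetyl group sits on C8, N1 is drawn with a formal positive charge and C9 with a formal negative charge. So C5-C8 forms and C5-C9 breaks. In the drawing C2-C8 drops to a single bond and N1-C2 rises to a double bond. Five of the labelled atoms, C5, C8, C2, N1 and C9, form a ring at the transition state, and N7 lies outside that ring.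

Now, what would one expect from the structures alone? A forecaster who saw no numbers reasoned that C8 could attack the carbonyl carbon C5 while C5 still kept its bond to C9. It thought that a carbonyl carbon would take on the new bond and only then release the old one, so that C5 would pass through a geometry with four partners. The forecaster concluded that bond making would come first and bond cleavage second, in two stages over a single transition state. The forecaster judged the charge-separated product to be costly in energy, so it expected a late transition state. It reasoned that the barrier would have to carry the cost of the ring and of the charge separation, and it expected a high value.

Let us follow the path itself. Two conventions are needed: barriers are counted from the minimum at the reactant end of the path; unless something else is named they are given in electronic energy, in the gas phase, at B3LYP-D3(BJ)/def2-SVP, and charges are IAO charges and bond orders are Wiberg bond orders in the IAO basis.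

Look at the two bonds at C5 near the start of the stretch: 4% into the stretch of the path in which the bonds change, the electronic energy at B3LYP-D3(BJ)/def2-SVP in the gas phase stands at 14.1 kcal/mol above the minimum at the reactant end of the path; C5-C8 is 2.19 Å long (bond order 0.15), C5-C9 is 1.53 Å long (0.97).

Next, find the top of the path. The calculation places the transition state comes at 66% of the stretch of the path in which the bonds change. The climb to that point is a barrier in electronic energy above the minimum at the reactant end of the path at B3LYP-D3(BJ)/def2-SVP in the gas phase that comes to 36.3 kcal/mol. A single-point energy on the same geometry yields a barrier in electronic energy above the minimum at the reactant end of the path at ωB97M-V/def2-TZVP//B3LYP-D3(BJ)/def2-SVP in the gas phase that comes to 39.1 kcal/mol. On the height, the blind forecast of 38.0 kcal/mol for the barrier in electronic energy above the minimum at the reactant end of the path at B3LYP-D3(BJ)/def2-SVP in the gas phase came out 1.7 kcal/mol too high, which counts as a hit.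

Now look at the same two bonds just beyond the top: 73% into the stretch of the path in which the bonds change, the electronic energy at B3LYP-D3(BJ)/def2-SVP in the gas phase stands at 35.6 kcal/mol above the minimum at the reactant end of the path; C5-C8 is 1.62 Å long (bond order 0.83), C5-C9 is 2.09 Å long (0.29).

Which of the two bonds at C5 moves first? For the new bond, C5-C8 reaches half of its change at 32% of the stretch of the path in which the bonds change. For the old bond, C5-C9 reaches half of its change at 61% of that stretch. As to the sequence, the blind forecast that C5-C8 would change before C5-C9 along the path holds: along the path C5-C8 changes before C5-C9.

Where does that leave the transition state among the bond changes? The forecast that the transition state would be late holds: judged by how far the bond changes have come, the transition state is late.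

One question remains, namely how many stages the path has. Concerning its shape, the forecast that the path would run in two stages does not hold: along the path the bonds change in one stage.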